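`O=[N+]([O-])c1ccc(/[CH:1]=[CH:4]/[CH2:5][O:6][C:7](C(F)(F)F)=[NH:2])cc1`

A: Start with the ring in which the bonds change: at the saddle point, six reacting atoms, N2, C7, O6, C5, C4 and C1, form a ring, and its shape is a chair.

B: Show me the step as drawn.

A: It is `O=[N+]([O-])c1ccc(/[CH:1]=[CH:4]/[CH2:5][O:6][C:7](C(F)(F)F)=[NH:2])cc1>>O=[N+]([O-])c1ccc([C@H:1]([NH:2][C:7](C(F)(F)F)=[O:6])[CH:4]=[CH2:5])cc1`.

B: Read the bonds off that for me.

A: N2-C1 forms and O6-C5 breaks. Around the ring, C7-O6 rises to a double bond and C5-C4 rises to a double bond. N2-C7 drops to a single bond and C4-C1 drops to a single bond. The nitro-bearing ring stands on C1 and the trifluoromethyl group on C7, and neither is among the bonds that change.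

B: What do we call it?

A: As drawn, from left to right, this step is a [3,3]-sigmatropic rearrangement of an allylic imidate to an amide (the Overman type).

B: Where do the structures come from?

A: The saddle point and the minima on both sides were optimised at B3LYP-D3(BJ)/def2-SVP in the gas phase. Every other level is a single point on those structures.

B: Then the questions are open ones. What does each other level do to the barrier? How high is the barrier at each? And what becomes of the reaction energy?

A: First the convention: energies are given in electronic energy at B3LYP-D3(BJ)/def2-SVP in the gas phase and a barrier is counted from the reactant at its lowest located minimum, unless something else is named.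

B: Shifts before barriers, then. Start with the level whose name lacks the dispersion label.

A: With B3LYP-D3(BJ)/def2-SVP as the reference, B3LYP/def2-SVP//B3LYP-D3(BJ)/def2-SVP gives a barrier, counted from the reactant at its lowest located minimum, that is 4.5 kcal/mol higher, in electronic energy in the gas phase.

B: The next functional name on the list?

A: With B3LYP-D3(BJ)/def2-SVP as the reference, M06-2X/6-31G(d)//B3LYP-D3(BJ)/def2-SVP gives a barrier, counted from the reactant at its lowest located minimum, that is 7.7 kcal/mol higher, in electronic energy in the gas phase.

B: Two levels remain, with one functional name and two basis sets.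

A: Take the Pople basis set now: with B3LYP-D3(BJ)/def2-SVP as the reference, ωB97X-D/6-311+G(d,p)//B3LYP-D3(BJ)/def2-SVP gives a barrier, counted from the reactant at its lowest located minimum, that is 3.6 kcal/mol higher, in electronic energy in the gas phase. The remaining basis set comes next: with B3LYP-D3(BJ)/def2-SVP as the reference, ωB97X-D/def2-TZVP//B3LYP-D3(BJ)/def2-SVP gives a barrier, counted from the reactant at its lowest located minimum, that is 5.2 kcal/mol higher, in electronic energy in the gas phase.

B: Now the barriers themselves, in that same order.

A: The barrier in electronic energy above the reactant at its lowest located minimum in the gas phase, always with the saddle point and the minima on both sides as optimised at B3LYP-D3(BJ)/def2-SVP, comes to 32.6 kcal/mol at B3LYP-D3(BJ)/def2-SVP, 37.1 kcal/mol at B3LYP/def2-SVP, 40.3 kcal/mol at M06-2X/6-31G(d), 36.2 kcal/mol at ωB97X-D/6-311+G(d,p) and 37.8 kcal/mol at ωB97X-D/def2-TZVP.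

B: And the other end of the path, the amide against the imidate, level by level?

A: The reference entry is a -12.4 kcal/mol reaction energy in electronic energy between the reactant and the product, each at its lowest located minimum at B3LYP-D3(BJ)/def2-SVP in the gas phase. Beside it stands a -9.6 kcal/mol reaction energy in electronic energy between the reactant and the product, each at its lowest located minimum at B3LYP/def2-SVP//B3LYP-D3(BJ)/def2-SVP in the gas phase. The next entry is a -10.2 kcal/mol reaction energy in electronic energy between the reactant and the product, each at its lowest located minimum at M06-2X/6-31G(d)//B3LYP-D3(BJ)/def2-SVP in the gas phase. Then comes a -14.6 kcal/mol reaction energy in electronic energy between the reactant and the product, each at its lowest located minimum at ωB97X-D/6-311+G(d,p)//B3LYP-D3(BJ)/def2-SVP in the gas phase. The list closes with a -13.2 kcal/mol reaction energy in electronic energy between the reactant and the product, each at its lowest located minimum at ωB97X-D/def2-TZVP//B3LYP-D3(BJ)/def2-SVP in the gas phase.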